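`COC(=O)C[C:3](=O)[O:6]/[CH:2]=[N:5]/C`

Notes on this one, starting from the drawing. C2 carries one hydrogen and sits between two heteroatoms, with a double bond to N5 and a single bond to O6. N5 bears a methyl group. O6 links C2 to C3, the carbonyl carbon of an acyl group, and C3 also carries a methylene that leads on to the methyl ester group.

The step as drawn: `COC(=O)C[C:3](=O)[O:6]/[CH:2]=[N:5]/C>>COC(=O)C[C:3](=O)[N:5](C)[CH:2]=[O:6]`

As drawn, from left to right, this step is a Mumm rearrangement.

So C3 swaps partners: N5-C3 forms and O6-C3 breaks. C2-O6 rises to a double bond and C2-N5 drops to a single bond. C2 ends as a formyl carbon on the nitrogen that now also carries the acyl group.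

The forecaster reasoned that N5 has to reach C3 while C2 and O6 tie the two ends together. The forecaster judged such a tight shift costly, with the lone pair of N5 attacking C3 at a poor angle. Developing negative charge on O6 should be only weakly stabilised, which should add to that cost. The forecaster expected the product to gain from amide-type stabilisation and a formyl carbonyl, so the step should run clearly downhill.

Now for real energies. What follows is electronic energy at ωB97M-V/def2-TZVP on geometries from B3LYP-D3(BJ)/def2-SVP in the gas phase wherever nothing else is named, with each barrier counted from the reactant at its lowest located minimum. The calculation puts the saddle point at a 24.0 kcal/mol barrier in electronic energy above the reactant at its lowest located minimum at ωB97M-V/def2-TZVP//B3LYP-D3(BJ)/def2-SVP in the gas phase. The blind forecast of 32.0 kcal/mol for the barrier in electronic energy above the reactant at its lowest located minimum at ωB97M-V/def2-TZVP//B3LYP-D3(BJ)/def2-SVP in the gas phase was 8.0 kcal/mol too high.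

Next, the same saddle point in other kinds of energy. Zero-point motion comes first, and the step stands at a 23.1 kcal/mol barrier in electronic energy with zero-point energy above the reactant at its lowest located minimum at ωB97M-V/def2-TZVP//B3LYP-D3(BJ)/def2-SVP in the gas phase.

The enthalpy of activation is the difference in heat content between the saddle point and the reactant, with zero-point and thermal motion counted in. Here the climb comes out as a 22.8 kcal/mol barrier in enthalpy above the reactant at its lowest located minimum at ωB97M-V/def2-TZVP//B3LYP-D3(BJ)/def2-SVP in the gas phase.

Free energy comes with two treatments of the low modes and two standard states. The harmonic treatment lands at a 24.5 kcal/mol barrier in free energy (harmonic, 1 atm) above the reactant at its lowest located minimum at ωB97M-V/def2-TZVP//B3LYP-D3(BJ)/def2-SVP in the gas phase. Its other standard state brings a 24.5 kcal/mol barrier in free energy (harmonic, 1 M) above the reactant at its lowest located minimum at ωB97M-V/def2-TZVP//B3LYP-D3(BJ)/def2-SVP in the gas phase. The other treatment of the low modes yields a 24.0 kcal/mol barrier in free energy (low modes after Grimme, 1 atm) above the reactant at its lowest located minimum at ωB97M-V/def2-TZVP//B3LYP-D3(BJ)/def2-SVP in the gas phase. With its second standard state, that one stands at a 24.0 kcal/mol barrier in free energy (low modes after Grimme, 1 M) above the reactant at its lowest located minimum at ωB97M-V/def2-TZVP//B3LYP-D3(BJ)/def2-SVP in the gas phase.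

Then the starting point of the count. The minimum at the reactant end of the path is a zero of its own, distinct from the reactant's lowest minimum. From there the climb is a 20.0 kcal/mol barrier in electronic energy above the minimum at the reactant end of the path at ωB97M-V/def2-TZVP//B3LYP-D3(BJ)/def2-SVP in the gas phase.

Last, where the step leads. The path has a reaction energy in electronic energy between the minima at the two ends of the path at ωB97M-V/def2-TZVP//B3LYP-D3(BJ)/def2-SVP in the gas phase that comes to -21.5 kcal/mol. It also has a reaction energy in electronic energy between the minima at the two ends of the path at B3LYP-D3(BJ)/def2-SVP in the gas phase that comes to -23.1 kcal/mol. The step shows a reaction energy in electronic energy between the separate, relaxed molecules of the two sides at ωB97M-V/def2-TZVP//B3LYP-D3(BJ)/def2-SVP in the gas phase that comes to -17.6 kcal/mol. The blind forecast of -17.0 kcal/mol for the reaction energy in electronic energy between the separate, relaxed molecules of the two sides at ωB97M-V/def2-TZVP//B3LYP-D3(BJ)/def2-SVP in the gas phase was 0.6 kcal/mol too high, which counts as a hit.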